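B: In `C[C:4](=[S:2])[O:7][c:6]1ccc(Cl)cc1>>C[C:4]([S:2][c:6]1ccc(Cl)cc1)=[O:7]`, where does C6 stand between O7 and S2 at the transition state, and what does the passage cost?

A: The step drawn here, read from left to right, is a 1,3 shift of an aryl group from oxygen to sulfur in O-aryl thiono compounds.

A: Start from the drawing. On the left C6, a ring carbon with a chlorine para to it, is bonded to O7, and O7 is bonded to C4. C4 carries a methyl group and is double-bonded to S2. On the right C6 is bonded to S2, and C4 is double-bonded to O7.

B: So which bonds have to change?

A: C6-S2 forms and C6-O7 breaks. C4-S2 drops to a single bond, and O7-C4 rises to a double bond. The methyl group and the ring carry through unchanged.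

B: Open questions, then. Does the aryl group cross in one move, or is there a stop on the way, an intermediate with C6 bonded to both O7 and S2? And how long are the two contacts of C6 at the top of the path?

A: The path has a single stage. The saddle point shows C6-S2 at 2.29 Å and C6-O7 at 1.87 Å at the transition state.

B: What do those distances stand against?

A: The carbon-oxygen bond starts at a C6-O7 distance of 1.39 Å at the reactant end of the path, and the carbon-sulfur bond ends at a C6-S2 distance of 1.78 Å at the product end of the path.

B: One of those bonds ends on oxygen and the other on sulfur. How far has each come in bonding terms?

A: By bond order is meant the Wiberg bond order in the IAO basis, by charge the IAO charge, at B3LYP-D3(BJ)/def2-SVP. The transition state carries a C6-S2 bond order of 0.54 at the transition state and a C6-O7 bond order of 0.43. Counted from end to end of the path, C6-S2 stands at 53% of its change in bond order, and C6-O7 stands at 55% of its change in bond order. C6-O7 and C6-S2 are about equally far along at the transition state, and this is a central transition state.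

B: And the other pair of bonds, around C4?

A: There the saddle point has an O7-C4 bond order of 1.49 at the transition state and a C4-S2 bond order of 1.38.

B: Where does the charge go as C6 crosses over? Take each atom beside its reactant value.

A: On sulfur the calculation has S2 with a charge of -0.14 e at the reactant end of the path and S2 with a charge of -0.03 e at the transition state. The oxygen shows O7 with a charge of -0.28 e at the reactant end of the path and O7 with a charge of -0.35 e at the transition state. The migrating carbon has C6 with a charge of 0.19 e at the reactant end of the path and C6 with a charge of 0.15 e at the transition state.

B: How high is the climb, then?

A: Here the level is ωB97X-D/def2-TZVP//B3LYP-D3(BJ)/def2-SVP in the gas phase, energies are told in electronic energy and a barrier is measured from the reactant at its lowest located minimum, save where something else is named. The calculation arrives at a 44.3 kcal/mol barrier in electronic energy above the reactant at its lowest located minimum at ωB97X-D/def2-TZVP//B3LYP-D3(BJ)/def2-SVP in the gas phase.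

B: Does a continuum around the molecule move that figure?

A: Going from the gas phase to the SMD (solvation model based on density) continuum model of acetonitrile at B3LYP-D3(BJ)/def2-SVP, in electronic energy, moves the barrier, counted from the reactant at its lowest located minimum, by 0.2 kcal/mol: the two values count as about the same.

B: And where does the step end?

A: It closes on a reaction energy that comes to -12.9 kcal/mol in electronic energy between the reactant and the product, each at its lowest located minimum at ωB97X-D/def2-TZVP//B3LYP-D3(BJ)/def2-SVP in the gas phase.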